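For `CC(C)C1([S@@H+:6][SiH2-:3])CC1>>CC(C)C1([S:6][SiH3:3])CC1`, how high is the barrier, and how far does that number differ from one level of theory to another?

Two bonds are at stake: S6-H6 breaks and Si3-H6 forms. On the left, S6 carries H6 and a positive formal charge, Si3 carries two further hydrogens and a negative formal charge, and S6 and Si3 are bonded to each other. On the right, both formal charges are gone and Si3 holds three hydrogens. The three-membered carbon ring and its isopropyl group are drawn alike on both sides.

The step drawn here, read from left to right, is a shift of a hydrogen from sulfur to silicon in the Lewis adduct of a silylene with a single thiol molecule, the second half of the insertion into the S-H bond, computed in the gas phase.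

The saddle point and the minima on both sides were optimised at B3LYP-D3(BJ)/def2-SVP, and every other level named below is a single point on those structures. Two questions are open. What does it cost to carry H6 across to Si3? And what number does each of the other levels give for that cost?

What follows is electronic energy at B3LYP-D3(BJ)/def2-SVP in the gas phase, with each barrier counted from the reactant at its lowest located minimum, wherever nothing else is named. Carrying H6 from S6 to Si3 costs a barrier of 15.8 kcal/mol above the reactant at its lowest located minimum, in electronic energy at B3LYP-D3(BJ)/def2-SVP in the gas phase. For the whole step there is a reaction energy that comes to -43.8 kcal/mol between the reactant and the product, each at its lowest located minimum, in electronic energy at B3LYP-D3(BJ)/def2-SVP in the gas phase.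

Now the other levels, taken one functional after another and, within a functional, one basis set after another. Single points at the first of them yield a barrier of 17.6 kcal/mol above the reactant at its lowest located minimum, in electronic energy at ωB97X-D/def2-SVP//B3LYP-D3(BJ)/def2-SVP in the gas phase. The two ends of the step stand at a reaction energy that comes to -46.4 kcal/mol between the reactant and the product, each at its lowest located minimum, in electronic energy at ωB97X-D/def2-SVP//B3LYP-D3(BJ)/def2-SVP in the gas phase. In electronic energy in the gas phase, the change from B3LYP-D3(BJ)/def2-SVP to ωB97X-D/def2-SVP//B3LYP-D3(BJ)/def2-SVP raises the barrier, counted from the reactant at its lowest located minimum, by 1.8 kcal/mol.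

With the basis set changed, the climb comes out as a barrier of 17.8 kcal/mol above the reactant at its lowest located minimum, in electronic energy at ωB97X-D/6-311+G(d,p)//B3LYP-D3(BJ)/def2-SVP in the gas phase. On the same structures the two ends show a reaction energy that comes to -46.4 kcal/mol between the reactant and the product, each at its lowest located minimum, in electronic energy at ωB97X-D/6-311+G(d,p)//B3LYP-D3(BJ)/def2-SVP in the gas phase. In electronic energy in the gas phase, the change from B3LYP-D3(BJ)/def2-SVP to ωB97X-D/6-311+G(d,p)//B3LYP-D3(BJ)/def2-SVP raises the barrier, counted from the reactant at its lowest located minimum, by 2.0 kcal/mol.

For the passage of H6 the calculation also has a barrier of 17.1 kcal/mol above the reactant at its lowest located minimum, in electronic energy at PBE0-D3(BJ)/def2-TZVP//B3LYP-D3(BJ)/def2-SVP in the gas phase. The step as a whole then comes with a reaction energy that comes to -44.2 kcal/mol between the reactant and the product, each at its lowest located minimum, in electronic energy at PBE0-D3(BJ)/def2-TZVP//B3LYP-D3(BJ)/def2-SVP in the gas phase. In electronic energy in the gas phase, the change from B3LYP-D3(BJ)/def2-SVP to PBE0-D3(BJ)/def2-TZVP//B3LYP-D3(BJ)/def2-SVP raises the barrier, counted from the reactant at its lowest located minimum, by 1.3 kcal/mol.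

One level remains. Its single points on the saddle point and the reactant yield a barrier of 19.9 kcal/mol above the reactant at its lowest located minimum, in electronic energy at M06-2X/6-31G(d)//B3LYP-D3(BJ)/def2-SVP in the gas phase. Its single points on the two ends yield a reaction energy that comes to -46.4 kcal/mol between the reactant and the product, each at its lowest located minimum, in electronic energy at M06-2X/6-31G(d)//B3LYP-D3(BJ)/def2-SVP in the gas phase. In electronic energy in the gas phase, the change from B3LYP-D3(BJ)/def2-SVP to M06-2X/6-31G(d)//B3LYP-D3(BJ)/def2-SVP raises the barrier, counted from the reactant at its lowest located minimum, by 4.1 kcal/mol.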